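Which bonds change in the step `O=[c:7]1[o:2][c:9](-c2cccc(-c3cc(F)cc(F)c3)c2)[n:6][s:4]1>>O=[C:7]=[O:2].Fc1cc(F)cc(-c2cccc([C:9]#[N+:6][S-:4])c2)c1`, and how high is its barrier? C9 carries an aryl group: a benzene ring joined to C9 through one ring carbon, with a second benzene ring at the position meta to that link. This outer ring bears two fluorine atoms, each meta to the link between the two rings. C7 carries an exocyclic carbonyl oxygen. The step drawn here, read from left to right, is a loss of carbon dioxide from a 1,3,4-oxathiazol-2-one to a nitrile sulfide.

The reactant `O=[c:7]1[o:2][c:9](-c2cccc(-c3cc(F)cc(F)c3)c2)[n:6][s:4]1` is built on a five-membered ring of one sulfur, one nitrogen, one oxygen and two carbons. Going round the ring, C7 is bonded to O2 and to S4, O2 to C9, C9 to N6, and N6 to S4. C7 is therefore the carbonyl carbon, flanked by the ring oxygen and the sulfur, and C9 is the ring carbon between the oxygen and the nitrogen. The reactant has no formal charges.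

Two bonds break: C9-O2 and S4-C7. These two cuts divide the ring into a two-atom piece, C7 with O2, and a three-atom piece, C9 with N6 and S4, in which the nitrogen-sulfur bond is kept. The aryl group and its fluorine atoms take no part in the bond changes as drawn. C7-O2 rises to a double bond, and C7 leaves as carbon dioxide `O=C=O`, now double-bonded to both oxygens. In `Fc1cc(F)cc(-c2cccc([C:9]#[N+:6][S-:4])c2)c1`, C9-N6 is a triple bond and C9 still holds the aryl group, while N6 bears a formal positive charge and the terminal S4 a formal negative charge.

Counted from the reactant at its lowest located minimum: electronic energies, gas phase, geometries from B3LYP-D3(BJ)/def2-SVP throughout. From B3LYP-D3(BJ)/def2-SVP to ωB97M-V/def2-TZVP this step's barrier goes from 34.1 kcal/mol to 41.8 kcal/mol: by +7.7 kcal/mol. The class's own record, 97 steps computed alike: a median move of +7.5 kcal/mol, eight of ten from +6.5 kcal/mol to +8.0 kcal/mol: this step lies inside that span. What to allow for on a next step of this class computed alike: 1.0 kcal/mol around the barrier at B3LYP-D3(BJ)/def2-SVP with the class's median added, as in eight of ten or more of these steps. On this step itself 34.1 kcal/mol with the median added gives 41.6 kcal/mol, 0.2 kcal/mol from the 41.8 kcal/mol at ωB97M-V/def2-TZVP: within that allowance.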